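`COC(=O)[CH:5]=[N+:8]=[N-:1].C/[CH:7]=[CH:2]/C=O`

Take the two bonds that have to be made, C5-C2 and N1-C7, and find their atoms in this reaction: `COC(=O)[CH:5]=[N+:8]=[N-:1].C/[CH:7]=[CH:2]/C=O>>COC(=O)[C@@H:5]1[N:8]=[N:1][C@@H:7](C)[C@@H:2]1C=O`. As drawn, from left to right, this step is a 1,3-dipolar cycloaddition of a diazo compound to an alkene. What do you have on the left? One molecule is methyl diazoacetate. Its carbon C5 carries one hydrogen and the methyl ester group and is doubly bonded to N8; N8 carries a formal positive charge, and the end atom N1 carries a formal negative charge. The other molecule is a four-carbon aldehyde with a trans double bond between C2 and C7: C2 bears the aldehyde group and C7 bears the methyl group. And on the right? You have one molecule, a five-membered ring of C5, N8, N1, C7 and C2. The new bond C5-C2 joins the carbon with the ester group to the carbon with the aldehyde group, and the new bond N1-C7 joins the end nitrogen to the carbon with the methyl group. Which bonds go? C5-N8 drops to a single bond, and C2-C7 drops to a single bond. In the ring, N8 and N1 are doubly bonded and carry no formal charge. C5, C2 and C7 are each drawn as stereocentres with a defined configuration.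

Reaction energies are differences between the separate, relaxed molecules of the two sides; the comparison is of electronic energies in the gas phase; the geometries come from B3LYP-D3(BJ)/def2-SVP and stay the same at both levels. This step's reaction energy is -21.2 kcal/mol at B3LYP-D3(BJ)/def2-SVP and -26.9 kcal/mol at ωB97M-V/def2-TZVP; the shift is -5.7 kcal/mol. For this class (719 counted steps), shifts run from -7.4 kcal/mol to -4.4 kcal/mol in eight cases of ten, with a median of -5.9 kcal/mol; among those counted, this step lies inside that span. As to a further step of the class, its reaction energy at B3LYP-D3(BJ)/def2-SVP less 5.9 kcal/mol stands for the one at ωB97M-V/def2-TZVP, with a margin of 1.5 kcal/mol, that span's farthest reach from its median; such a margin covers the move from one level to the other and says nothing of the error left at the second. Worked on this step, -21.2 kcal/mol less 5.9 kcal/mol makes -27.1 kcal/mol, against -26.9 kcal/mol at ωB97M-V/def2-TZVP, a gap of 0.2 kcal/mol, inside the margin.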